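`CO[C:6]([C:9](C)=[CH2:7])=[CH2:5].[CH2:2]=[O:4]>>CO[C:6]1=[C:9](C)[CH2:7][CH2:2][O:4][CH2:5]1`

`CC[C:6]([C:9](C)=[CH2:7])=[CH2:5].[CH2:2]=[O:4]>>CC[C:6]1=[C:9](C)[CH2:7][CH2:2][O:4][CH2:5]1`

The pair shown is made of two reactions of a single class: from left to right as drawn, a hetero-Diels-Alder reaction of a diene with a heterodienophile each time.

The single change between the two structures is the group on C6: the methoxy member carries a methoxy group there, the ethyl member an ethyl group. On the left-hand side of each reaction stand two separate molecules: the open-chain diene, with its double bonds C6-C5 and C7-C9 joined through C9-C6, and formaldehyde, with its double bond C2-O4. On the right-hand side stands one molecule with a six-membered ring. The ring atoms are C5, C6, C9, C7, C2 and O4. In both members two bonds form, C7-C2 and C5-O4. C2-O4, C6-C5 and C7-C9 each drop to a single bond, and C9-C6 rises to a double bond. The changed group sits on C6 on both sides, and C6 is itself an atom whose bonds change.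

Either member's reaction energy is a difference between the separate, relaxed molecules of the two sides: right-hand side less left-hand side; reaction energies are ranked with their signs, the more negative being the lower, and not ranked at 1.0 kcal/mol or less apart; the same structures, those optimised in the gas phase, are used in both media; the four reaction energies are electronic energies, computed at B3LYP-D3(BJ)/def2-SVP. In the gas phase the methoxy member shows a reaction energy of -28.0 kcal/mol, the ethyl member one of -33.3 kcal/mol: a difference of 5.3 kcal/mol, and the ethyl member lies lower. Taken in a conductor-like polarizable continuum model of acetonitrile, the reaction energy is -26.1 kcal/mol in the methoxy member's case and -31.3 kcal/mol in the ethyl member's: the ethyl member is lower in reaction energy by 5.2 kcal/mol. The difference, the ethyl member's reaction energy less the methoxy member's, is what a formal exchange would cost or give: the ethyl member's reaction forwards together with the methoxy member's backwards. The shifts from the gas phase to the conductor-like model of acetonitrile are +1.9 kcal/mol (the methoxy member) and +2.0 kcal/mol (the ethyl member); with its sign, the difference is -5.3 kcal/mol before and -5.2 kcal/mol after the change, 0.1 kcal/mol apart. Within the class (479 counted pairs from 470 reactions), a reaction energy shifts by 2.1 kcal/mol in the median, a difference by 0.6 kcal/mol (sizes only); eight in ten differences change by 1.3 kcal/mol at most; for the 337 pairs that can be ranked in the gas phase, the ranking in the conductor-like model of acetonitrile is the same in 318, reversed in 1 and too close to call in 18; this pair was itself counted. In the case of one more pair from this class, take the difference in the conductor-like model of acetonitrile to be its value in the gas phase: within 1.3 kcal/mol of that value eight times out of ten; of the 337 ranked pairs the ranking survives in 318; for a single reaction energy the median shift is 2.1 kcal/mol, two times the difference's 0.6 kcal/mol or more; agreement between the two settings is counted; the accuracy of the continuum model is a separate matter. For this pair the rule is off by 0.1 kcal/mol, a miss within the 1.3 kcal/mol that covers eight pairs in ten; the ethyl member stays the lower member, in the gas phase and in the conductor-like model of acetonitrile.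

How often such an estimate holds was counted on some computed cases of the class; for further cases it may hold less often.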